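The reactant end of the path holds two molecules, `[Cl:1][C:4][Cl:2]` and `CC[C:3]#[C:9]C(C)=O`. In the first, C4 is bonded to two chlorine atoms, Cl1 and Cl2, and to nothing else, which leaves this carbon with two neighbours. In the second, C3 and C9 are joined by a triple bond. C3 carries an ethyl group and C9 carries an acetyl group, so the two ends of the triple bond are different atoms in different surroundings. Each of them has two neighbours: C3 has C9 and the methylene carbon of the ethyl group, and C9 has C3 and the carbonyl carbon of the acetyl group.

The product as drawn is `CC[C:3]1=[C:9](C(C)=O)[C@@:4]1([Cl:1])[Cl:2]`. It holds a three-membered ring. The ring atoms are C3, C9 and C4, and C3-C9 is drawn there as a double bond. C4 has four neighbours in this structure: C3, C9, Cl1 and Cl2. C3 and C9 each have three, the new neighbour in both cases being C4. The ethyl group stays on C3, the acetyl group stays on C9, and the oxygen of the acetyl group stays double-bonded to its carbon. Two bonds must therefore form, C4-C3 and C4-C9, and none breaks as drawn.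

As drawn, from left to right, this step is an addition of a singlet carbene to an alkyne (a cyclopropene forms).

The structures leave these matters open. Where along the path does the transition state lie, and how high is it? How many stages does the path have? Do C4-C3 and C4-C9 change together, or one after the other? What do the lengths and bond orders of these two bonds look like at points along the way?

Answers come from following the energy and the bond orders along the path. The level is B3LYP-D3(BJ)/def2-SVP in the gas phase and the energies are given in electronic energy, unless something else is named; a barrier is counted from the complex of the two partners. Bond orders are Wiberg bond orders in the IAO basis.

The saddle point is the place to locate. The transition state lies at 19% of the stretch of the path in which the bonds change. Judged by how far the bond changes have come, the transition state is early. The climb to it comes out as a barrier of 1.6 kcal/mol in electronic energy above the complex of the two partners at B3LYP-D3(BJ)/def2-SVP in the gas phase. Beside that figure stands a barrier of 4.2 kcal/mol in electronic energy above the complex of the two partners at ωB97M-V/def2-TZVP//B3LYP-D3(BJ)/def2-SVP in the gas phase. As for the shape of the profile, the path has a single stage.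

At the saddle point the two new bonds can be set side by side. At the transition state, C4-C3 and C4-C9 are about equally far along. Across the stretch, each bond can also be placed on its own. C4-C3 reaches half of its change at 38% of the stretch of the path in which the bonds change, and C4-C9 reaches half of its change at 56% of that stretch.

The next place to look at is C4 and its two contacts to C3 and C9, with distances and bond orders next to each other. At 50% of the stretch of the path in which the bonds change the electronic energy at B3LYP-D3(BJ)/def2-SVP in the gas phase is 10.8 kcal/mol below the complex of the two partners, with C4-C3 at 1.73 Å (bond order 0.75), C4-C9 at 2.31 Å (0.48).

Then the eye goes back to the same two contacts, at a point close to the end of the stretch. At 99% of that stretch the energy is -53.1 kcal/mol, with C4-C3 at 1.44 Å (bond order 1.02), C4-C9 at 1.57 Å (0.88). The point at 99% of that stretch is not the path's end: its energy stands 13.1 kcal/mol above the minimum at the product end of the path. The step has a reaction energy of -66.2 kcal/mol in electronic energy between the minima at the two ends of the path at B3LYP-D3(BJ)/def2-SVP in the gas phase.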